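Look at the reactant `CCn1ccnc1` with me, labelled as `C[CH2:9][n:7]1[cH:3][n:6][cH:4][cH:8]1`. You see a five-membered ring with two nitrogens, N7 and N6, and the ring carbon C3 sitting between them. N7 carries an ethyl group through its methylene carbon C9; the methyl end of that group is a spectator. C3, C4 and C8 each bear one hydrogen. Now the product, `C[CH2:9][CH:3]1[N:6]=[CH:4][CH:8]=[N:7]1`. The ethyl group has moved next door. C9-N7 breaks and C9-C3 forms, so C3 ends up with four single bonds, holding both its hydrogen and the ethyl group. C9, N7 and C3 are the three atoms of the small ring through which the shift passes. In the drawing of the product the two double bonds lie between N6 and C4 and between C8 and N7.

What would you expect from the drawings alone? A forecaster who saw only the structures reasoned that a saturated carbon sliding from one ring atom to its neighbour in a neutral closed-shell molecule should have no easy channel. It thought that the migrating carbon would have to sit bridged over the edge of the ring, bound partly to each end. The forecaster argued that the ring would have to give up its cyclic delocalization at the same moment, so the climb should be very steep. Since it expected the product to lie well above the reactant, it expected the transition state to be late. The forecaster reasoned that breaking and making would happen in the same bridged geometry, so that the two bonds would change together. It also expected a single stage, with no resting place on the way.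

Now walk the path. Two conventions before any number: what follows is electronic energy at B3LYP-D3(BJ)/def2-SVP in the gas phase wherever nothing else is named, with each barrier counted from the minimum at the reactant end of the path, and the bond orders are of Wiberg's kind, in the IAO basis.

Where does C9 stand on the way up? Keep your eye on its two contacts: 25% into the stretch of the path in which the bonds change, the electronic energy at B3LYP-D3(BJ)/def2-SVP in the gas phase stands at 47.2 kcal/mol above the minimum at the reactant end of the path; C9-C3 is 2.21 Å long (bond order 0.10), C9-N7 is 1.76 Å long (0.76).

How high is the top? The calculation gives a 60.7 kcal/mol barrier in electronic energy above the minimum at the reactant end of the path at B3LYP-D3(BJ)/def2-SVP in the gas phase. Beside it the calculation puts a 58.6 kcal/mol barrier in electronic energy above the minimum at the reactant end of the path at ωB97M-V/def2-TZVP//B3LYP-D3(BJ)/def2-SVP in the gas phase. On the height, the blind forecast of 68.0 kcal/mol for the barrier in electronic energy above the minimum at the reactant end of the path at B3LYP-D3(BJ)/def2-SVP in the gas phase came out 7.3 kcal/mol too high.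

And where on the path is that top? By the calculation, the transition state comes at 52% of the stretch of the path in which the bonds change. On its position, the blind forecast that the transition state would be late does not hold: judged by how far the bond changes have come, the transition state is central.

Go on past the top and look at the same two contacts of C9 again: 74% into the stretch of the path in which the bonds change, the electronic energy at B3LYP-D3(BJ)/def2-SVP in the gas phase stands at 50.1 kcal/mol above the minimum at the reactant end of the path; C9-C3 is 1.89 Å long (bond order 0.70), C9-N7 is 2.19 Å long (0.12).

Is there any pause between those points? On the shape of the path, the blind forecast that the path would run in one stage holds: along the path the bonds change in one stage.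

What about the sequence of the two bonds? The calculation has this to offer: C9-N7 is half changed at 45% of the stretch of the path in which the bonds change, and C9-C3 is half changed at 59% of that stretch. On the sequence, the blind forecast that the two bonds would change together along the path has the numbers leaning against it: they put the breaking of C9-N7 ahead of the forming of C9-C3, though not by enough on every measure for a firm call.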